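The structures as drawn, `C(C)NC(Nc1nc2c(s1)c(cc(c2)-c1cnc(nc1)N1CC[C:5](CC1)CC)-c1ccccn1)=O.N#C[CH:1]=[CH2:8]>>c1c(c2c(cc1-c1cnc(N3CC[C:5](CC)(CC3)[CH2:8][CH:1]C#N)nc1)nc(s2)NC(NCC)=O)-c1ccccn1`, place an ethyl group and two ring methylene groups on C5 of the substrate, a piperidine carbon that carries the unpaired electron. In the acrylonitrile, the cyano group sits on C1, and C8 is the methylene end of the double bond. The drawing shows an attack of a carbon radical on an alkene that carries an acceptor group. C5-C8 forms, and C8-C1 drops to a single bond. In the product, the unpaired electron stands on C1, next to the cyano group.

The forecaster reasoned that the tertiary radical would be electron-rich and the acrylonitrile electron-poor. Charge transfer between them should lower the barrier. The forecaster expected the acceptor orbital of the alkene to have its largest coefficient on C8. A strongly exothermic step should have an early transition state, and the forecaster inferred a long C5-C8 distance there. The forecaster assumed that contacts holding the two partners together would be partly lost at the saddle point. Pyramidalisation at C5 should also cost energy. Both costs should add to the barrier, the forecaster concluded.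

The optimised transition state shows C5-C8 of length 2.31 Å in the transition structure, beside C8-C1 at 1.35 Å at the transition state. The forecast of 2.32 Å for C5-C8 ended up 0.01 Å too long. For comparison, the computation shows C8-C1 measuring 1.33 Å at the reactant end of the path, then a C8-C1 distance of 1.49 Å at the product end of the path, with a C5-C8 separation of 1.55 Å at the end of the path.

How high is the step? Numbers mean gas-phase electronic energy, counted from the complex of the two partners. The neural network potential OrbMol v2 yielded both energies and geometries. The addition of C5 to C8 has a 2.9 kcal/mol barrier. The blind forecast of 6.0 kcal/mol for the barrier ended up 3.1 kcal/mol too high. The energy balance of the step is a reaction energy of -26.5 kcal/mol between the path's two minima. The start is one located arrangement of the partners, in one conformer, which need not be the lowest. The potential approximates ωB97M-V with def2-TZVPD.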